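How do the bonds change along the step `CN(C)C(=O)c1ccc(-[c:2]2[n:4][s:6][c:1](=O)[o:5]2)cc1>>CN(C)C(=O)c1ccc([C:2]#[N+:4][S-:6])cc1.O=[C:1]=[O:5]`, and what does the energy do on the way?

The reactant holds a five-membered ring. Its atoms run C2, N4, S6, C1, O5 and back to C2. C2 carries an aryl ring, and the para position of that aryl ring bears the dimethylamide group. N4 and O5 are the ring neighbours of C2, and S6 sits between N4 and C1. C1 carries the exocyclic carbonyl oxygen and is joined to O5. The step drawn here, read from left to right, is a loss of carbon dioxide from a 1,3,4-oxathiazol-2-one to a nitrile sulfide. As drawn, two bonds break, C2-O5 and S6-C1, and no bond forms. On the product side C2 and N4 are drawn with a triple bond, N4 carries the positive charge and S6 the negative one.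

The forecaster reasoned that S6-C1 would be the weakest ring bond because it links soft sulfur to the carbonyl carbon. It argued that C2-O5 should be shorter and stronger as part of a conjugated unit with N4 and the aryl ring. The forecaster concluded that S6-C1 would change first and that C2-O5 would break only once the sulfur had pulled away. The forecaster pictured a ring opened to a nearly linear chain with carbon dioxide still tethered through O5. From that picture one would expect a path in two stages. The forecaster judged that the transition state would be central because S6-C1 should be stretched there while C2-O5 should still be largely intact. The forecaster reasoned that the barrier should be in the range of thermal ring cleavages that need heating.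

Turning to the calculation, the level is B3LYP-D3(BJ)/def2-SVP in the gas phase and the energies are given in electronic energy, unless something else is named; a barrier is counted from the minimum at the reactant end of the path. The charges are IAO charges and the bond orders are of Wiberg's kind, in the IAO basis. For the ring bonds C2-O5 and S6-C1, at 2% of the stretch of the path in which the bonds change the electronic energy at B3LYP-D3(BJ)/def2-SVP in the gas phase is 6.0 kcal/mol above the minimum at the reactant end of the path, with C2-O5 at 1.45 Å (bond order 0.96), S6-C1 at 1.85 Å (0.97).

Where does the transition state lie on this path? The transition state lies at 49% of the stretch of the path in which the bonds change. The climb to that saddle point comes out as a barrier of 34.1 kcal/mol in electronic energy above the minimum at the reactant end of the path at B3LYP-D3(BJ)/def2-SVP in the gas phase. Beside it, the calculation gives a barrier of 42.0 kcal/mol in electronic energy above the minimum at the reactant end of the path at ωB97M-V/def2-TZVP//B3LYP-D3(BJ)/def2-SVP in the gas phase. As for the figure, the blind forecast of 33.0 kcal/mol for the barrier in electronic energy above the minimum at the reactant end of the path at B3LYP-D3(BJ)/def2-SVP in the gas phase was 1.1 kcal/mol too low, which counts as a hit.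

And how far have the bond changes come at that saddle point? The blind forecast that the transition state would be central does not hold: judged by how far the bond changes have come, the transition state is late.

Do C2-O5 and S6-C1 change together or one after the other? The forecast that S6-C1 would change before C2-O5 along the path does not hold: along the path C2-O5 changes before S6-C1. C2-O5 reaches half of its change at 33% of the stretch of the path in which the bonds change, while S6-C1 reaches half of its change at 48% of that stretch. At the transition state, C2-O5 is further along than S6-C1.

That leaves the shape of the path. The blind forecast that the path would run in two stages does not hold: the path runs in one stage.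

Returning to C2-O5 and S6-C1, at 96% of the stretch of the path in which the bonds change the electronic energy at B3LYP-D3(BJ)/def2-SVP in the gas phase is 20.5 kcal/mol above the minimum at the reactant end of the path, with C2-O5 at 2.45 Å (bond order 0.02), S6-C1 at 2.68 Å (0.12). The point at 96% of that stretch is not the path's end: its energy stands 12.0 kcal/mol above the minimum at the product end of the path. The step has a reaction energy of 8.5 kcal/mol in electronic energy between the minima at the two ends of the path at B3LYP-D3(BJ)/def2-SVP in the gas phase. B3LYP-D3(BJ)/def2-SVP puts this step's reaction energy too low: on the same geometries ωB97M-V/def2-TZVP gives +17.6 kcal/mol.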